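Start with the bonds you have to account for, and take them from the reaction as drawn: `C[C@H:9]1[CH2:6][C:8](C2CC2)=[N:1]1>>C/[CH:9]=[N:1]\[C:8](C1CC1)=[CH2:6]`. C6-C9 breaks. C6-C8 rises to a double bond, N1-C9 rises to a double bond, and C8-N1 drops to a single bond.

Now read the two sides with me. The molecule on the left holds a four-membered ring with one nitrogen in it, and a three-membered ring hangs from that ring as a substituent. C9 carries the methyl group and is a stereocentre. C8 carries the cyclopropyl group. On the right you find an open chain: the methyl group stands on C9, C9 is doubly bonded to N1, N1 is singly bonded to C8, and C8 is doubly bonded to C6, a methylene end. The cyclopropyl group is still on C8, with its ring intact.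

Which atoms change their neighbours? C6 and C9 part company. N1 and C8 keep the neighbours they had, and you see only the bonds between them and those two atoms redrawn.

As drawn, from left to right, this step is a four-electron ring opening of a 1-azetine.

So what do you watch along the path? You watch C6-C9, the one bond that breaks. Two conventions come in here. The charges are IAO charges and the bond orders are of Wiberg's kind, in the IAO basis. Barriers are counted from the minimum at the reactant end of the path; unless something else is named they are given in electronic energy, in the gas phase, at B3LYP-D3(BJ)/def2-SVP.

Put your eye on C6 and C9: at 6% of the stretch of the path in which the bonds change the electronic energy at B3LYP-D3(BJ)/def2-SVP in the gas phase is 16.5 kcal/mol above the minimum at the reactant end of the path, with C6-C9 at 1.79 Å (bond order 0.91).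

Where does the transition state lie? The transition state lies at 45% of the stretch of the path in which the bonds change.

How high is that saddle point? The calculation finds a 37.7 kcal/mol barrier in electronic energy above the minimum at the reactant end of the path at B3LYP-D3(BJ)/def2-SVP in the gas phase. Beside it stands a 41.2 kcal/mol barrier in electronic energy above the minimum at the reactant end of the path at ωB97M-V/def2-TZVP//B3LYP-D3(BJ)/def2-SVP in the gas phase.

How far have the bond changes come at that saddle point? Judged by how far the bond changes have come, the transition state is central.

And where does the breaking bond reach the middle of its change? C6-C9 reaches half of its change at 47% of the stretch of the path in which the bonds change.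

In how many stages do the bonds change? Along the path the bonds change in one stage.

Go back to C6 and C9 once more, and look at them near the close of the stretch: at 97% of the stretch of the path in which the bonds change the electronic energy at B3LYP-D3(BJ)/def2-SVP in the gas phase is 12.8 kcal/mol above the minimum at the reactant end of the path, with C6-C9 at 2.59 Å (bond order 0.10).

The point at 97% of that stretch is not the path's end: its energy stands 16.6 kcal/mol above the minimum at the product end of the path. The calculation gives a reaction energy of -3.8 kcal/mol in electronic energy between the minima at the two ends of the path at B3LYP-D3(BJ)/def2-SVP in the gas phase.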